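`CC(C)[C:4]#[N+:3][O-:2].COC[CH:5]=[CH2:1]`

Look at the ring of atoms in which the bonds change: C1, C5, O2, N3 and C4, five reacting atoms that close up at the saddle point. Where do they come from? Three belong to `CC(C)[C:4]#[N+:3][O-:2]`, whose C4 carries the isopropyl group and whose O2 bears the formal negative charge next to a positive N3. The other two belong to `COC[CH:5]=[CH2:1]`, where C1 is the methylene end of the alkene and C5 holds the methoxymethyl group.

What has to happen on the way to `COC[C@H:5]1[O:2][N:3]=[C:4](C(C)C)[CH2:1]1`? Two bonds form. C4-C1 is a new bond between carbon atoms, and O2-C5 is a new bond that puts the oxygen on the substituted carbon. The triple bond C4-N3 drops to a double bond, and C1-C5 drops to a single bond.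

You now have the step. The saddle point and the minima on both sides were optimised at B3LYP-D3(BJ)/def2-SVP, and each of the other levels is a single point on those structures. Here are the open questions. How high is the barrier? And how far does that number differ when you name another level?

A word on conventions comes next: energies are given in electronic energy at B3LYP-D3(BJ)/def2-SVP in the gas phase, unless something else is named, and a barrier is counted from the separated molecules.

Begin with the dispersion term, which you can switch off while keeping the basis set. The calculation finds that at B3LYP-D3(BJ)/def2-SVP, in electronic energy, the D3(BJ) dispersion term lowers the barrier, counted from the separated molecules, by 6.9 kcal/mol.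

Next keep the dispersion term and change the basis set. Here going from B3LYP-D3(BJ)/def2-SVP to B3LYP-D3(BJ)/def2-TZVP//B3LYP-D3(BJ)/def2-SVP, in electronic energy in the gas phase, raises the barrier, counted from the separated molecules, by 2.5 kcal/mol.

What about the remaining level? In that case going from B3LYP-D3(BJ)/def2-SVP to ωB97X-D/def2-TZVP//B3LYP-D3(BJ)/def2-SVP, in electronic energy in the gas phase, raises the barrier, counted from the separated molecules, by 6.2 kcal/mol.

Now you are ready for the barriers themselves: on the geometries optimised at B3LYP-D3(BJ)/def2-SVP, the saddle point's and those of the minima on both sides, the barrier in electronic energy above the separated molecules in the gas phase comes to 8.1 kcal/mol at B3LYP-D3(BJ)/def2-SVP, 15.1 kcal/mol at B3LYP/def2-SVP, 10.7 kcal/mol at B3LYP-D3(BJ)/def2-TZVP and 14.3 kcal/mol at ωB97X-D/def2-TZVP.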